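`CC[C:7]#[N+:6][CH2-:3].C[C:8]([N+](=O)[O-])=[CH2:9]`

Notes to self, one group swapped on a ring closure. Same in both reactions: the partner `[CH2:9]=[C:8](C)[N+](=O)[O-]`, where C8 carries the methyl and nitro groups and C9 is the bare methylene end. Also the same: the chain C3, N6, C7 in the other partner, with C3 as its methylene end. In both, C7-C9 forms, C3-C8 forms, N6-C7 drops to a double bond, and C9-C8 drops to a single bond. The new ring runs through C3, N6, C7, C9 and C8.

What differs is the group on C7: ethyl in `[CH2-:3][N+:6]#[C:7]CC`, hydrogen in `[CH:7]#[N+:6][CH2-:3]`. Call these the ethyl member and the hydrogen member. The group is bonded directly to C7, and C7 is a reacting atom, one that gains a bond in C7-C9. Everything else in the two reactions is identical.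

Open questions for later me. What does this swap do to the barrier? What happens at C7-C9, the bond on the carbon that carries the group? Does anything reach C3-C8, at the other end of the chain?

For the energies, what follows is electronic energy at ωB97M-V/def2-TZVP on geometries from B3LYP-D3(BJ)/def2-SVP in the gas phase wherever nothing else is named, with each barrier counted from the separated molecules. In the calculation, going from the hydrogen member to the ethyl member lowers the barrier in electronic energy above the separated molecules at ωB97M-V/def2-TZVP//B3LYP-D3(BJ)/def2-SVP in the gas phase by 2.5 kcal/mol, from 0.8 kcal/mol to -1.7 kcal/mol.

On to the two transition states, one bond at a time. The group stands on C7. The next bond to ask about is C7-C9. How long is it in each structure? C7-C9 at the transition state of the hydrogen member, 2.26 Å, is shorter than that bond at the transition state of the ethyl member, 2.33 Å. And how far has it come as a bond? By bond order is meant the Wiberg bond order in the IAO basis, at B3LYP-D3(BJ)/def2-SVP. The share of its change in bond order that C7-C9 has made at the transition state of the hydrogen member, 27%, is larger than that at the transition state of the ethyl member, 21%.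

Then C3-C8, which joins the methylene end of the chain to the carbon with the methyl and nitro groups. The distance first: C3-C8 at the transition state of the ethyl member, 2.86 Å, is longer than that bond at the transition state of the hydrogen member, 2.76 Å. Its bond order comes next, and for this bond the share of its change in bond order that C3-C8 has made at the transition state of the hydrogen member, 13%, and that at the transition state of the ethyl member, 9%, are about the same.

Now the two new bonds side by side inside each structure. C3-C8 at the transition state of the ethyl member, 2.86 Å, is longer than C7-C9, 2.33 Å, and C3-C8 at the transition state of the hydrogen member, 2.76 Å, is longer than C7-C9, 2.26 Å. Where do these structures stand on the way from the separated molecules to the ring? The transition state is early in both members.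

The step ends at the ring, `CCC1=NC[C@](C)([N+](=O)[O-])C1` for ethyl and `C[C@@]1([N+](=O)[O-])CC=NC1` for hydrogen. How do the two ends compare? As computed, the reaction energy in electronic energy between the separate, relaxed molecules of the two sides at ωB97M-V/def2-TZVP//B3LYP-D3(BJ)/def2-SVP in the gas phase for the hydrogen member, -77.6 kcal/mol, is higher than that for the ethyl member, -80.0 kcal/mol.

One more computed look at the barrier, from the geometry side: the barrier in electronic energy above the separated molecules at B3LYP-D3(BJ)/def2-SVP in the gas phase for the hydrogen member, -2.8 kcal/mol, is higher than that for the ethyl member, -5.7 kcal/mol.

Does the barrier go along with the C7-C9 distance at the transition state here?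

In this pair the lower barrier in electronic energy above the separated molecules at ωB97M-V/def2-TZVP//B3LYP-D3(BJ)/def2-SVP in the gas phase goes with the longer C7-C9 distance at the transition state.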